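The bonds to be made and broken in `C[O:2][C@@H:5](O)[C@H:4](C)[OH:8]>>C[O:2][C@H:4](C)[CH:5](O)[OH:8]` are these: C5-O8 forms, C4-O2 forms, C5-O2 breaks and C4-O8 breaks. This step is classed by the bonds that change in it: two carbon-oxygen bonds form and two carbon-oxygen bonds break; the other members are steps that start from one molecule, taken from two public data sets and computed anew, that share this pattern. For the class it counts which bonds change and which of them share an atom, nothing else in the molecule; no member has more than 9 non-hydrogen atoms.

The reactant is a single open-chain molecule in which two neighbouring carbons, C5 and C4, both carry a stereo mark. C5 is a hemiacetal carbon: it bears O2, which in turn carries a methyl group, along with an unlabelled hydroxyl group and one hydrogen. C4 bears the hydroxyl oxygen O8, a methyl group and one hydrogen. O2 and O8 stand on neighbouring carbons, and the step exchanges them between C5 and C4. At the saddle point the reacting atoms C5, O8, C4 and O2 form a ring of four atoms. The product is new in two places. O2 now links its methyl group to C4, which makes a methoxy group on that carbon, and O8, with its hydrogen, is a hydroxyl oxygen on C5. C5 thereby bears two hydroxyl groups and is a geminal diol carbon with no stereo mark, and C4 is the one stereo-marked carbon of the product.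

Both barriers count from the minimum at the reactant end of the path, at B3LYP-D3(BJ)/def2-SVP in the gas phase, with geometries and harmonic frequencies of that level; in this class one molecule passes through the saddle point. A barrier with zero-point energy is the electronic barrier plus the change in the energy that vibrations retain at absolute zero. This step's barrier: 81.7 kcal/mol in electronic energy, 77.9 kcal/mol with zero-point energy; the correction is -3.8 kcal/mol. Over 127 counted steps of the class: a median correction of -3.4 kcal/mol, -4.2 kcal/mol to -2.8 kcal/mol for four in five; this step's correction lies inside that range. An estimate for a further step of the class: its electronic barrier with 3.4 kcal/mol taken off, give or take 0.8 kcal/mol; at least four counted steps in five bear that out. Here: 78.3 kcal/mol with the median correction, 77.9 kcal/mol by the calculation: 0.4 kcal/mol apart, inside the margin.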